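`C/[C:8](=[CH:1]/[CH:4]=[N:5]/C(F)F)[O:2][SiH:9](C)C`

Three groups sit on the reacting chain of this step. O2 bears a dimethylsilyl group, whose silicon Si9 also carries one hydrogen. O2 stands on C8, which bears a methyl group. At the other end of the chain, N5 bears a difluoromethyl group. Between C8 and N5 lie C1 and C4, each with one hydrogen. The reaction as drawn is `C/[C:8](=[CH:1]/[CH:4]=[N:5]/C(F)F)[O:2][SiH:9](C)C>>C[C:8](/[CH:1]=[CH:4]\[N:5](C(F)F)[SiH:9](C)C)=[O:2]`.

Read from the left, the reactant is an enol silyl ether joined to an imine: a double bond C1-C8, then a single bond C4-C1, then a double bond N5-C4. O2 and C4 stand on the same side of the C1-C8 double bond, and the chain O2, C8, C1, C4, N5 counts five atoms. On the right of the arrow, Si9 is bonded to N5, and O2 is the oxygen of a ketone at C8. C8 and N5 stand on the same side of the C4-C1 double bond. The nitrogen now bears three groups: the difluoromethyl group, the silyl group and C4.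

The step thus carries silicon from one end of the five-atom chain to the other. One bond forms, N5-Si9, and one breaks, O2-Si9. The double bonds of the chain change places: in the reactant they stand at C1-C8 and N5-C4, in the product at C8-O2 and C4-C1. The bonds within the methyl groups and the difluoromethyl group stay as drawn. How high is the saddle point between these two structures?

Energies are electronic, at B3LYP-D3(BJ)/def2-SVP; the barrier is counted from the minimum at the reactant end of the path; each number in a solvent rests on single points at the gas-phase geometries and is set against the gas phase; 0.5 kcal/mol or less counts as about the same. The calculation gives the step a barrier of 4.4 kcal/mol in the gas phase. The conductor-like model raises the barrier by 0.1 kcal/mol in acetonitrile and leaves it unchanged to the tenth of a kcal/mol in toluene: both count as about the same as in the gas phase. SMD lowers the barrier by 0.2 kcal/mol in acetonitrile and lowers it by 0.2 kcal/mol in toluene: both count as about the same as in the gas phase. The conductor-like model and SMD lie within 0.5 kcal/mol of each other in the barrier, for each solvent. Si9 stands on O2 at one end of this path and on N5 at the other. By charge is meant the IAO charge. The labelled atoms are the silicon Si9, the oxygen O2, the carbons C8, C1 and C4 and the nitrogen N5; at them N5-Si9 forms, O2-Si9 breaks, C4-C1 rises to a double bond, C8-O2 rises to a double bond, N5-C4 drops to a single bond and C1-C8 drops to a single bond. Signs aside, the labelled atoms bear about as much charge at the transition state as at the reactant end of the path. Of every 100 steps computed alike whose labelled atoms bear about as much charge, signs aside, at the transition state, acetonitrile in the conductor-like model lowers the barrier in 48, leaves it about the same in 35 and raises it in 17: this step is one of the 35 with about the same barrier; in SMD acetonitrile leaves this step's barrier about the same.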